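`F[B-:1](F)([CH2:7][CH:4]=[CH2:9])[N+:3](Cc1ccc(Br)cc1)=[CH2:5]`

A: B1 carries two fluorines and an allyl group, bonded through C7, and it is also bonded to N3. N3 bears a bromobenzyl group and is double-bonded to C5, a methylene end. At the far end of the allyl group stands C9. The step as drawn: `F[B-:1](F)([CH2:7][CH:4]=[CH2:9])[N+:3](Cc1ccc(Br)cc1)=[CH2:5]>>F[B:1](F)[N:3](Cc1ccc(Br)cc1)[CH2:5][CH2:9][CH:4]=[CH2:7]`.

B: Which bonds have to change?

A: C9-C5 forms and C7-B1 breaks. C4-C7 rises to a double bond, while C9-C4 and N3-C5 each drop to a single bond. The step drawn here, read from left to right, is a transfer of the allyl group from boron to the imine carbon within the adduct of an allylborane with an imine, over a ring of six, giving an aminoborane.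

B: Then what does the saddle point look like, and how long are the two bonds there?

A: The reacting atoms form a ring of six in a boat, and the optimised structure shows 2.13 Å for C9-C5 and 1.88 Å for C7-B1 at the transition state.

B: And at the ends of the path?

A: Those ends give C7-B1 measuring 1.63 Å at the reactant end of the path and C9-C5 measuring 1.54 Å at the product end of the path. One convention for what comes next: the charges are IAO charges and the bond orders are of Wiberg's kind, in the IAO basis, at B3LYP-D3(BJ)/def2-SVP.

B: How far has each bond come?

A: C9-C5 has covered 43% of the way to its product bond order at the transition state, and C7-B1 has covered 36% of the way to its product bond order. The two forming and breaking bonds have made 39% of their change in bond order on average, and the transition state is early.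

B: Is there an intermediate between the two ends, or do both bonds change in one event?

A: The path runs in one stage, and along the path C9-C5 and C7-B1 change together.

B: B1-N3 is drawn single on both sides, and N3-C5 is drawn double on the left. What do they carry at the saddle point?

A: That structure has a B1-N3 bond order of 0.88 at the transition state and an N3-C5 bond order of 1.41.

B: And the charge on C5, where the new bond forms?

A: C5 carries a charge of -0.06 e on C5 at the reactant end of the path and a charge of -0.10 e on C5 at the transition state.

B: How high is the barrier?

A: First the convention: unless something else is named, barriers are counted from the minimum at the reactant end of the path and given in electronic energy, in the gas phase, at ωB97M-V/def2-TZVP//B3LYP-D3(BJ)/def2-SVP. The calculation has a barrier that comes to 14.1 kcal/mol in electronic energy above the minimum at the reactant end of the path at ωB97M-V/def2-TZVP//B3LYP-D3(BJ)/def2-SVP in the gas phase.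

B: What happens with a continuum medium around the molecule?

A: Going from the gas phase to the SMD (solvation model based on density) continuum model of acetonitrile at B3LYP-D3(BJ)/def2-SVP, in electronic energy, raises the barrier, counted from the reactant at its lowest located minimum, by 2.1 kcal/mol.

B: Where does the step end?

A: It ends at a reaction energy of -26.4 kcal/mol in electronic energy between the minima at the two ends of the path at ωB97M-V/def2-TZVP//B3LYP-D3(BJ)/def2-SVP in the gas phase.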